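`[H]/[N:7]=[C:9](\C)[N:3]=[C:5]=C.N[CH:1]=O`

Two bonds have to be made and one has to be broken. C1-C5 forms between the carbonyl carbon of `N[CH:1]=O` and the central cumulated carbon of `[H]/[N:7]=[C:9](\C)[N:3]=[C:5]=C`. N7-H1 forms at the imine nitrogen, and C1-H1 breaks, so the formyl hydrogen moves from carbon to nitrogen. Along the chain between the two ends, C9-N7 drops to a single bond, C9-N3 rises to a double bond and C5-N3 drops to a single bond. The product is `C=[C:5](/[N:3]=[C:9](/C)[NH2:7])[C:1](N)=O`. Counting round C1, H1, N7, C9, N3 and C5, the reacting atoms form a ring of six atoms at the saddle point.

What has to be known before any height can be quoted? A barrier is a barrier at some level and from some zero, and both must be fixed beforehand. Here energies are given in electronic energy at B3LYP-D3(BJ)/def2-SVP in the gas phase, unless something else is named, and a barrier is counted from the separated molecules. The saddle point and the minima on both sides were optimised at that level; every other level is a single point on those structures.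

How high is the climb at the geometry's own level? The optimisation leads to a barrier in electronic energy above the separated molecules at B3LYP-D3(BJ)/def2-SVP in the gas phase that comes to 23.9 kcal/mol.

Does that number stay put when the level is changed? The next level to ask is M06-2X/def2-TZVP, where the calculation finds a barrier in electronic energy above the separated molecules at M06-2X/def2-TZVP//B3LYP-D3(BJ)/def2-SVP in the gas phase that comes to 31.9 kcal/mol. How far has the number moved? As computed, set against B3LYP-D3(BJ)/def2-SVP, M06-2X/def2-TZVP//B3LYP-D3(BJ)/def2-SVP raises the barrier, counted from the separated molecules, by 8.0 kcal/mol, both in electronic energy in the gas phase.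

And what does a third level make of this saddle point? The single points there yield a barrier in electronic energy above the separated molecules at ωB97M-V/def2-TZVP//B3LYP-D3(BJ)/def2-SVP in the gas phase that comes to 32.1 kcal/mol. As for the distance from the starting value, set against B3LYP-D3(BJ)/def2-SVP, ωB97M-V/def2-TZVP//B3LYP-D3(BJ)/def2-SVP raises the barrier, counted from the separated molecules, by 8.2 kcal/mol, both in electronic energy in the gas phase.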